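`N[C@@H:3]([CH:5]=O)[C@@H:6](O)[CH3:8]`

Let us start with the bonds on the board. C3-C5 breaks, C6-C8 breaks, and C8-C5 forms; C6-C3 rises to a double bond. The whole step is `N[C@@H:3]([CH:5]=O)[C@@H:6](O)[CH3:8]>>N/[CH:3]=[CH:6]/O.O=[CH:5][CH3:8]`.

We read it off the drawing. In `N[C@@H:3]([CH:5]=O)[C@@H:6](O)[CH3:8]` the carbon C3 carries the amino group and the formyl carbon C5. Its neighbour C6 carries the hydroxyl group and the methyl carbon C8. The formyl group leaves C3, the methyl group leaves C6, and the two leaving carbons join each other, which gives `O=[CH:5][CH3:8]`. What stays is the two-carbon core with its amino and hydroxyl groups, `N/[CH:3]=[CH:6]/O`. At the saddle point the reacting atoms C3, C5, C8 and C6 form a ring of four atoms.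

The saddle point and the minima on both sides of it are optimised at B3LYP-D3(BJ)/def2-SVP, and every other level we write down is a single point on those structures. Now the open questions. How high is the barrier for exchanging two carbon-carbon single bonds in this way? What does each of the other levels give for it? And how does the energy of the two fragments stand against that of the starting aldehyde?

We need a convention on the board: barriers are counted from the minimum at the reactant end of the path; unless something else is named they are given in electronic energy, in the gas phase, at B3LYP-D3(BJ)/def2-SVP.

For the height of the saddle point, the barrier in electronic energy above the minimum at the reactant end of the path in the gas phase, always with the saddle point and the minima on both sides as optimised at B3LYP-D3(BJ)/def2-SVP, comes to 79.4 kcal/mol at B3LYP-D3(BJ)/def2-SVP, 79.7 kcal/mol at B3LYP/def2-SVP, 83.0 kcal/mol at M06-2X/def2-TZVP and 83.2 kcal/mol at ωB97M-V/def2-TZVP.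

Next we ask about the two ends of the path. At the geometry's own level we write down a reaction energy in electronic energy between the minima at the two ends of the path at B3LYP-D3(BJ)/def2-SVP in the gas phase that comes to 16.9 kcal/mol. With the dispersion term left out we have a reaction energy in electronic energy between the minima at the two ends of the path at B3LYP/def2-SVP//B3LYP-D3(BJ)/def2-SVP in the gas phase that comes to 15.8 kcal/mol. The next entry on the board is a reaction energy in electronic energy between the minima at the two ends of the path at M06-2X/def2-TZVP//B3LYP-D3(BJ)/def2-SVP in the gas phase that comes to 19.2 kcal/mol. The fourth entry is a reaction energy in electronic energy between the minima at the two ends of the path at ωB97M-V/def2-TZVP//B3LYP-D3(BJ)/def2-SVP in the gas phase that comes to 20.1 kcal/mol.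

Now the shifts of the barrier, in the same order of levels. Set against B3LYP-D3(BJ)/def2-SVP, B3LYP/def2-SVP//B3LYP-D3(BJ)/def2-SVP moves the barrier, counted from the minimum at the reactant end of the path, by 0.3 kcal/mol, which counts as about the same, both in electronic energy in the gas phase. Set against B3LYP-D3(BJ)/def2-SVP, M06-2X/def2-TZVP//B3LYP-D3(BJ)/def2-SVP raises the barrier, counted from the minimum at the reactant end of the path, by 3.6 kcal/mol, both in electronic energy in the gas phase. Set against B3LYP-D3(BJ)/def2-SVP, ωB97M-V/def2-TZVP//B3LYP-D3(BJ)/def2-SVP raises the barrier, counted from the minimum at the reactant end of the path, by 3.8 kcal/mol, both in electronic energy in the gas phase.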